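Student: Which groups sit at the reacting atoms of this step, and which bonds are different on the product side?

Tutor: Start with the groups at the reacting atoms, in the reaction as drawn: `CC[N+:1](=[CH2:2])[O-:4].FC(F)[C:9](C1CC1)=[O:7]>>CC[N:1]1[CH2:2][O:7][C@:9](C(F)F)(C2CC2)[O:4]1`. As drawn, from left to right, this step is a 1,3-dipolar cycloaddition of a nitrone to a carbonyl group. The nitrone `[CH2:2]=[N+:1]([O-:4])CC` is the first molecule on the left. Its nitrogen N1 carries an ethyl group and a formal positive charge. N1 is double-bonded to C2, a methylene end with two hydrogens, and single-bonded to O4, which carries the formal negative charge. Its partner `[O:7]=[C:9](C(F)F)C1CC1` is a ketone: the carbonyl carbon C9 is double-bonded to O7 and bears a difluoromethyl group and a cyclopropyl group. The right side holds one neutral molecule, `CC[N:1]1[CH2:2][O:7][C@:9](C(F)F)(C2CC2)[O:4]1`, with a ring of five atoms: N1, C2, O7, C9 and O4. Two bonds are new there. C2-O7 forms between the methylene end and the carbonyl oxygen, and O4-C9 forms between the nitrone oxygen and the carbonyl carbon. C2-N1 drops to a single bond, and O7-C9 drops to a single bond. The formal charges on N1 and O4 are gone. C9 now has four different substituents, O7, O4, the difluoromethyl group and the cyclopropyl group, and it is drawn with a defined configuration.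

The geometries come from B3LYP-D3(BJ)/def2-SVP and stay the same at both levels; all energies are electronic energies in the gas phase; each reaction energy is taken between the separate, relaxed molecules of the two sides. The reaction energy of this step is -17.4 kcal/mol at B3LYP-D3(BJ)/def2-SVP, -9.0 kcal/mol at B3LYP-D3(BJ)/def2-TZVP, a shift of +8.4 kcal/mol. For this class (36 counted steps), the median shift is +7.9 kcal/mol, with eight of ten between +5.9 kcal/mol and +9.0 kcal/mol; among those counted, this step lies inside that span. On a further step of the class, the estimate of the reaction energy at B3LYP-D3(BJ)/def2-TZVP is the value at B3LYP-D3(BJ)/def2-SVP plus 7.9 kcal/mol, usually to within 2.0 kcal/mol, that span's farthest reach from its median; that margin is on the change of level alone. Worked on this step, -17.4 kcal/mol plus 7.9 kcal/mol makes -9.5 kcal/mol; the value computed at B3LYP-D3(BJ)/def2-TZVP is -9.0 kcal/mol, 0.5 kcal/mol away, inside the margin.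

How often such an estimate holds was counted on some computed cases of the class; for further cases it may hold less often.

B3LYP-D3(BJ)/def2-TZVP puts this step's reaction energy too high: on the same geometries ωB97M-V/def2-TZVP gives -20.9 kcal/mol.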